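Start with the bonds to make and break, labels read across `c1cc([C:5](CCC/[CH:9]=[CH:1]/[CH:4]=[CH2:3])=[CH2:2])co1>>c1cc([C@@:5]23CCC[C@H:9]2[CH:1]=[CH:4][CH2:3][CH2:2]3)co1`. As drawn, from left to right, this step is an intramolecular Diels-Alder reaction.

Two new bonds have to form: C3-C2 and C9-C5. Nothing breaks outright; the remaining changes are changes of bond order. C1-C9 drops to a single bond, C3-C4 drops to a single bond, and C2-C5 drops to a single bond, while C4-C1 rises to a double bond.

The reactant is a single molecule that carries both reacting parts. The diene runs C9, C1, C4, C3. C3 is a methylene end, C4 and C1 each bear one hydrogen, and C9 bears one hydrogen plus the tether. The second reacting part is the double bond between C5 and C2. C2 is another methylene end, and C5 has no hydrogen: it bears the tether and a furan ring, attached through the ring carbon one atom removed from the ring oxygen. The tether is three unlabelled methylene groups linking C5 to C9. None of the furan atoms takes part in a bond change.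

What is new in the product is a six-membered ring through C5, C9, C1, C4, C3 and C2, with its double bond between C1 and C4, and a five-membered ring made of C5, C9 and the tether. The two rings share the new bond between C5 and C9. C5 is now a quaternary carbon bearing the furan ring, and C9 keeps its one hydrogen.

The geometries come from B3LYP-D3(BJ)/def2-SVP; the barriers, electronic energies in the gas phase, count from the reactant at its lowest located minimum. From B3LYP-D3(BJ)/def2-SVP to B3LYP-D3(BJ)/def2-TZVP this step's barrier goes from 23.9 kcal/mol to 26.8 kcal/mol: by +2.9 kcal/mol. The 329 steps of its class computed alike show +2.9 kcal/mol in the median for that change, eight of ten between +1.6 kcal/mol and +4.2 kcal/mol: this step lies inside that span. A next step of this class computed alike: its barrier at B3LYP-D3(BJ)/def2-SVP plus the class's median, give or take 1.3 kcal/mol, is what to expect at B3LYP-D3(BJ)/def2-TZVP: it held in eight of ten or more of these steps. On this step itself 23.9 kcal/mol with the median added gives 26.8 kcal/mol, 0.0 kcal/mol from the 26.8 kcal/mol at B3LYP-D3(BJ)/def2-TZVP: within that allowance.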